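`CC(C)/[CH:6]=[S+:2]/[O-:7].Fc1c(F)c(F)c([CH:4]=[CH2:9])c(F)c1F>>CC(C)[C@H:6]1[S:2][O:7][C@@H:4](c2c(F)c(F)c(F)c(F)c2F)[CH2:9]1`

`CC(C)/[CH:6]=[S+:2]/[O-:7].C1CC([CH:4]=[CH2:9])C1>>CC(C)[C@@H:6]1[S:2][O:7][C@H:4](C2CCC2)[CH2:9]1`

Read from left to right, both reactions drawn here are of one class: each is a 1,3-dipolar cycloaddition of a sulfine (a thiocarbonyl oxide) to an alkene.

One group differs, the one on C4: the pentafluorophenyl member has a benzene ring carrying five fluorines there, the cyclobutyl member a saturated four-membered carbon ring. The sulfine is the same molecule in both. C6 carries an isopropyl group and a hydrogen and is double-bonded to S2, and S2 is bonded to O7, with a positive charge drawn on S2 and a negative one on O7. In the alkene, C4 carries a hydrogen and the varied group and is double-bonded to C9, a methylene end.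

Two bonds form in both reactions: C6-C9 joins the sulfine carbon to the methylene end, and O7-C4 joins the oxygen to the substituted alkene carbon. As drawn, no bond breaks outright. C6-S2 drops to a single bond, and C9-C4 drops to a single bond.

Note the position: the varied group sits directly on C4, an atom that gains a bond. The pentafluorophenyl member attaches it through a ring carbon with no fluorine of its own; the cyclobutyl member attaches it through a ring carbon bearing one hydrogen.

Each product is a neutral, saturated five-membered ring running S2, O7, C4, C9, C6, with sulfur and oxygen bonded to each other. The isopropyl group stands on C6 and the varied group on C4, with the methylene C9 between them. Both products are drawn with a defined configuration at C6 and C4.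

Both levels are asked on one set of geometries, optimised at B3LYP-D3(BJ)/def2-SVP; the barriers are told in electronic energy, in the gas phase; for either member a barrier is the height above the separated molecules; two barriers that lie 1.0 kcal/mol or less apart count as too close to call.

The pentafluorophenyl member comes to a barrier of 14.6 kcal/mol at B3LYP/def2-SVP, the cyclobutyl member to one of 16.3 kcal/mol: the pentafluorophenyl member has the lower one, by 1.7 kcal/mol.

The barriers at B3LYP-D3(BJ)/def2-SVP are 3.8 kcal/mol for the pentafluorophenyl member and 6.7 kcal/mol for the cyclobutyl member: the two lie 2.9 kcal/mol apart, and the pentafluorophenyl member has the lower barrier.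

Set against B3LYP/def2-SVP, B3LYP-D3(BJ)/def2-SVP moves the pentafluorophenyl member's barrier by -10.8 kcal/mol and the cyclobutyl member's by -9.6 kcal/mol; the gap between the two, counted as the cyclobutyl member's barrier less the pentafluorophenyl member's, changes from +1.7 kcal/mol to +2.9 kcal/mol, by 1.2 kcal/mol.

Across 436 counted pairs of 356 reactions in this class, barriers move by 10.2 kcal/mol in the median, gaps by 0.6 kcal/mol, each taken without its sign; in eight of ten pairs the gap moves by 1.1 kcal/mol at most; among the 280 pairs with a called gap at B3LYP/def2-SVP the order is the same at B3LYP-D3(BJ)/def2-SVP for 250, the other way round for none and too close to call for 30; this pair is one of those counted.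

Where a further pair of the class comes in, the gap at B3LYP/def2-SVP carries over to B3LYP-D3(BJ)/def2-SVP as it is, within 1.1 kcal/mol in eight cases of ten; against a gap's 0.6 kcal/mol, a barrier's own median move is 10.2 kcal/mol: twice as much or more; how true either level is lies outside these numbers.

The gap of this pair moves by 1.2 kcal/mol, which lies beyond the 1.1 kcal/mol of eight in ten; the pair's order holds: the pentafluorophenyl member has the lower barrier at B3LYP/def2-SVP and at B3LYP-D3(BJ)/def2-SVP.

How often such an estimate holds was counted on some computed cases of the class; for further cases it may hold less often.

The def2-SVP basis is too small for the bonds of oxidised sulfur. The barriers are better taken from ωB97M-V/def2-TZVP, which on the same geometries gives 16.4 kcal/mol for the pentafluorophenyl member and 17.7 kcal/mol for the cyclobutyl member.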